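In `CCC(=O)c1ccc[n:4][c:8]1[N:5]=[N+:6]=[N-:9]>>CCC(=O)c1ccc[n:4]2[c:8]1[n:5][n:6][n:9]2`, the bond to be made is N4-N9, and no bond is drawn as broken. As drawn, from left to right, this step is an azide-tetrazole ring closure. The reactant is a pyridine with two neighbouring substituents: the ring nitrogen N4 is bonded to C8, C8 carries an azide group through N5, and the ring carbon on the other side of C8 carries a propanoyl group. Along the azide group the atoms run N5, N6, N9, with a formal positive charge on N6 and a formal negative charge on N9. N9 is the terminal atom, with N6 as its one bonded neighbour. N4 has two bonded neighbours in the reactant: C8 and a ring carbon that bears hydrogen. The new bond gives N4 a third neighbour and N9 a second. C8-N5, drawn single in the reactant, gains double-bond character in the product. The product is a neutral bicycle with no formal charges. Its five-membered ring of four nitrogens and one carbon shares one bond with a six-membered ring of five carbons and one nitrogen. The geometries come from B3LYP-D3(BJ)/def2-SVP and stay the same at both levels; electronic energies in the gas phase are used throughout; a reaction energy is the difference between the reactant and the product, each at its lowest located minimum. For this step the calculation gives a reaction energy of -0.4 kcal/mol at B3LYP/def2-SVP and of -0.9 kcal/mol at B3LYP-D3(BJ)/def2-SVP; the shift is -0.5 kcal/mol. In this class, with 401 steps counted, the shift has a median of -0.8 kcal/mol, eight of ten from -1.2 kcal/mol to -0.3 kcal/mol; this step, one of those counted, lies inside that span. On a further step of the class, the reaction energy at B3LYP-D3(BJ)/def2-SVP is estimated as the one at B3LYP/def2-SVP less 0.8 kcal/mol; the margin is 0.5 kcal/mol, that span's farthest reach from its median; the margin tells how well the one level can stand in for the other in this class, not how accurate either is. This step by the rule: -0.4 kcal/mol less 0.8 kcal/mol comes to -1.2 kcal/mol; the calculation at B3LYP-D3(BJ)/def2-SVP has -0.9 kcal/mol; 0.3 kcal/mol apart, inside the margin.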